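A first look at `CC(C)O[C:2](/[CH:4]=[N:6]/C)=[C:5](\C)[CH3:9]>>CC(C)O/[C:2](=[CH:4]/[NH:6]C)[C:5](C)=[CH2:9]` would suggest one hydrogen travelling inside a single molecule, from the methyl carbon C9 to the imine nitrogen N6. As drawn, from left to right, this step is a [1,5] sigmatropic shift of hydrogen from a methyl group, cis to the imine carbon and facing the lone pair of nitrogen, to the nitrogen of a 1-azadiene, giving a dienamine. The drawing can be read atom by atom. C9 is bonded to C5, C5 is doubly bonded to C2, C2 carries C4, and C4 is doubly bonded to N6. C2 also bears the isopropoxy group, C5 bears a second methyl group, and N6 bears a methyl group of its own. H9 starts on C9 and ends on N6, so H9-C9 breaks and H9-N6 forms in the same step. In the product C9-C5 rises to a double bond and C2-C4 rises to a double bond, while C5-C2 drops to a single bond and C4-N6 drops to a single bond. N6 then carries a hydrogen and C9 is a methylene end.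

The forecaster reasoned that the hydrogen had to bridge two atoms and that a methyl bond, which it mistook for unactivated though it is allylic, had to break, and it judged both to add to the cost of the step. It thought the isopropoxy group on C2 would help a little by donating electron density into the conjugated chain. The forecaster argued that N6 would be a good proton acceptor because its lone pair was basic. The forecaster reasoned that trading a tetrasubstituted internal double bond for a terminal methylene would shift the saddle point only slightly. It concluded that the transition state would be central. It pictured H9-C9 stretched and H9-N6 still forming at that point, and it guessed a length for each along with a height for the barrier.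

The calculation now takes over, and two conventions apply to its numbers. For the energies, here the level is PBE0-D3(BJ)/def2-SVP//B3LYP-D3(BJ)/def2-SVP in the gas phase, energies are told in electronic energy and a barrier is measured from the minimum at the reactant end of the path, save where something else is named. For the bonds and atoms, the charges are IAO charges and the bond orders are of Wiberg's kind, in the IAO basis, at B3LYP-D3(BJ)/def2-SVP.

How high must the molecule climb to reach the saddle point? Starting from `C/N=C/C(OC(C)C)=C(C)C`, the calculation gives a barrier of 24.0 kcal/mol above the minimum at the reactant end of the path, in electronic energy at PBE0-D3(BJ)/def2-SVP//B3LYP-D3(BJ)/def2-SVP in the gas phase. The blind forecast of 33.0 kcal/mol for the barrier in electronic energy above the minimum at the reactant end of the path at PBE0-D3(BJ)/def2-SVP//B3LYP-D3(BJ)/def2-SVP in the gas phase proved 9.0 kcal/mol too high. What does the whole step cost between its two ends, with `C=C(C)/C(=C\NC)OC(C)C` as the product? The computed profile carries a reaction energy that comes to 4.8 kcal/mol between the minima at the two ends of the path, in electronic energy at PBE0-D3(BJ)/def2-SVP//B3LYP-D3(BJ)/def2-SVP in the gas phase.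

The geometry comes next, beginning with the bond that must break. The optimised reactant has H9-C9 at 1.10 Å at the reactant end of the path. The saddle point then has H9-C9 at 1.42 Å at the transition state. The forecast of 1.38 Å for H9-C9 proved 0.04 Å too short, which counts as a hit. On the nitrogen side of the bridge, the optimised structure has H9-N6 at 1.30 Å. The forecast of 1.32 Å for H9-N6 proved 0.02 Å too long, which counts as a hit. The product has H9-N6 at 1.02 Å at the product end of the path.

Back at the transition state, the two bonds to H9 carry an H9-N6 bond order of 0.46 at the transition state and an H9-C9 bond order of 0.43. The chain between C9 and N6 shows a C9-C5 bond order of 1.32 and a C2-C4 bond order of 1.31. The same chain also shows a C5-C2 bond order of 1.40 and a C4-N6 bond order of 1.52.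

Charges compare the two points atom by atom. For the travelling hydrogen the calculation sets H9 with a charge of 0.16 e at the reactant end of the path beside H9 with a charge of 0.21 e at the transition state. The carbon it leaves has C9 with a charge of -0.39 e at the reactant end of the path beside C9 with a charge of -0.46 e at the transition state. The nitrogen at the other end of the bridge has N6 with a charge of -0.27 e at the reactant end of the path beside N6 with a charge of -0.27 e at the transition state.

How far has each bond come at the saddle point? H9-N6 has covered 51% of the way to its product bond order, and H9-C9 has covered 55% of the way to its product bond order. On average the two forming and breaking bonds stand at 53% of their change in bond order, with a synchronicity of 0.96 at the transition state. H9-C9 and H9-N6 are about equally far along at the transition state. The path has a single stage. The blind forecast that the transition state would be central holds: this is a central transition state.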